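The bonds that have to change in `CC(=O)N(C)[C@@H]1C[C@H:1]2[CH:3]=[CH:6][C@@H:4]1[C:7](=O)[O:2]2>>O=[C:7]=[O:2].CC(=O)N(C)[C@@H]1C[CH:1]=[CH:3][CH:6]=[CH:4]1` are C4-C7 and C1-O2, and both break. The step drawn here, read from left to right, is a retro-Diels-Alder loss of carbon dioxide from the bicyclic adduct of a 2-pyrone and an alkene. No bond forms between atoms that stand apart in the reactant. That reactant, `CC(=O)N(C)[C@@H]1C[C@H:1]2[CH:3]=[CH:6][C@@H:4]1[C:7](=O)[O:2]2`, is a bridged lactone with C1 and C4 as its bridgeheads. Three bridges link them: the alkene carbons C3 and C6, the lactone atoms O2 and C7, and a saturated pair made of a methylene group and a methine carbon. C1 carries one hydrogen and is bonded to O2, C3 and the methylene group. C4 carries one hydrogen and is bonded to C7, C6 and the methine carbon. That methine carbon bears the amide nitrogen, which in turn holds a methyl group and an acetyl group. C7 is the carbonyl carbon of the lactone. On the product side stands `O=[C:7]=[O:2]`, made of C7, O2 and the carbonyl oxygen, and O2-C7 rises to a double bond. Beside it stands `CC(=O)N(C)[C@H]1[CH:4]=[CH:6][CH:3]=[CH:1]C1`, whose one ring has six members, all carbon. In that ring C1-C3 rises to a double bond, C4-C6 rises to a double bond, and C3-C6 drops to a single bond. Each reaction energy is taken between the separate, relaxed molecules of the two sides; both levels are run on one set of geometries, from B3LYP-D3(BJ)/def2-SVP; the energies are electronic, in the gas phase. The reaction energy of this step is -4.2 kcal/mol at B3LYP-D3(BJ)/def2-SVP, -10.6 kcal/mol at B3LYP-D3(BJ)/def2-TZVP; the shift is -6.4 kcal/mol. Within the class, over 384 counted steps, the same change of level shifts the reaction energy by -6.7 kcal/mol in the median, by -7.5 kcal/mol to -6.2 kcal/mol in eight of ten; among those counted, this step lies inside that span. On a further step of the class, take 6.7 kcal/mol off its reaction energy at B3LYP-D3(BJ)/def2-SVP to estimate the one at B3LYP-D3(BJ)/def2-TZVP, give or take 0.8 kcal/mol, as far as that span reaches from the median; what the margin covers is the shift's spread among the counted steps, not the error of either level. On this step: -4.2 kcal/mol less 6.7 kcal/mol gives -10.9 kcal/mol; at B3LYP-D3(BJ)/def2-TZVP the calculation gives -10.6 kcal/mol, 0.3 kcal/mol away, inside the margin. With the geometries unchanged, a better level, ωB97M-V/def2-TZVP, gives this step a reaction energy of -2.4 kcal/mol.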